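How far along its path does the saddle point of this step lie, and does the step go with others of its kind?

Let us begin at the reactant end of the path, where the two molecules stand as drawn and no bond has started to change. The step reads `C/[N+:5]([CH2-:9])=[CH:6]\C#N.C[C:8]#[C:4]C#N>>C[N:5]1[CH2:9][C:8](C)=[C:4](C#N)[C@H:6]1C#N`. The step drawn here, read from left to right, is a 1,3-dipolar cycloaddition of an azomethine ylide to an alkyne.

Take the ylide, `[CH2-:9]/[N+:5](C)=[CH:6]/C#N`, atom by atom. Its reacting stretch has three atoms: C9, N5 and C6. The central atom, N5, carries the positive charge as drawn, and it also bears a methyl group. C9 is a methylene end, and it carries the negative charge as drawn. C6 is joined to N5 by a double bond as drawn, and it bears one hydrogen and a cyano group.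

Now the alkyne, `C[C:8]#[C:4]C#N`. Its triple bond joins C8 to C4. C8 bears a methyl group and C4 bears a cyano group, so each alkyne carbon has one substituent and no hydrogen.

Next, follow these atoms into the product, `C[C:8]1=[C:4](C#N)[C@@H:6](C#N)[N:5](C)[CH2:9]1`. Two bonds form. C6-C4 is a new bond, and it joins the two carbons that bear cyano groups. C9-C8 is a new bond, and it joins the methylene end to the carbon that bears the methyl group. The two ends of the ylide stretch are now tied to the two alkyne carbons, so a ring closes. It has five atoms: N5, C9, C8, C4 and C6.

Inside that ring, N5-C6 drops to a single bond; C4-C8 drops to a double bond, and its two carbons keep their cyano and methyl groups. C9-N5 is drawn as a single bond on both sides of the arrow. The drawn charges are gone from the product, and N5 is a neutral ring nitrogen that still bears its methyl group. C6 now carries its hydrogen and its cyano group on a stereocentre, drawn with one defined configuration.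

That gives us the two bonds to watch, C6-C4 and C9-C8. How far have they come at the saddle point, and how does that compare with other steps?

Energies are electronic, at B3LYP-D3(BJ)/def2-SVP in the gas phase, counted from the complex of the two partners; how far a bond has come means the share made of its change in Wiberg bond order between the path's two ends. The barrier comes to 3.8 kcal/mol, the reaction energy to -66.1 kcal/mol. At the saddle point C6-C4 measures 2.65 Å (bond order 0.14) and C9-C8 measures 2.33 Å (bond order 0.25). On the mean the two forming bonds have come 19% of their way at the saddle point; the 123 steps of its class computed alike show a median of 21%, eight of ten between 15% and 23%: this step lies inside that span. Up to a reaction energy of -67.2 kcal/mol, their median, these steps make up the more downhill half, with saddle points at a median of 19%; the other half at 22%: in this class the bonds have come less far at the saddle points of the more downhill steps; this step is of the less downhill half. Three classes computed alike, in the order of their median reaction energies, each with that median and with the median of how far the bonds have come at its saddle points: this step's own class, 123 steps: -67.2 kcal/mol, 21%; 90 steps of the kind a [3,3]-sigmatropic rearrangement of an allylic imidate to an amide (the Overman type): -19.1 kcal/mol, 45%; 210 steps of the kind a Diels-Alder reaction of an azine with an alkene: -7.0 kcal/mol, 42%. In this step's class the bonds have come within 6 points of the class's median in eight of ten or more of the steps: so much to allow for on a next step of the class; less far the more downhill that next step is. At the more reliable ωB97M-V/def2-TZVP the median reaction energy for the Diels-Alder reaction of an azine with an alkene would be about -13 kcal/mol in place of -7.0 kcal/mol.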